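What can be said about the barrier of a reaction before anything is computed for the molecule itself? One honest route is to look at the drawing, decide which bonds change, and then ask what related reactions have cost.

The starting material is `C[N:4]1[CH2:3]C(O)[CH2:5]1`, a four-membered ring made of one nitrogen and three carbons. The nitrogen N4 carries a methyl group, and the ring carbon opposite N4 carries a hydroxyl group. With labels it reads `C[N:4]1[CH2:3]C(O)[CH2:5]1`. C3 and C5 are the two ring carbons bonded to N4. The products are `C[N+:4]1=[CH:5]C(O)[CH-:3]1` and `[H][H]`. Reading one drawing against the other, C3-H3 breaks, C5-H5 breaks, and H3-H5 forms as the bond of the departing hydrogen molecule. The four-membered ring stays closed. In the product as drawn, N4 has a positive formal charge and C3 a negative one, and N4-C5 rises to a double bond. The atoms H3, C3, N4, C5 and H5 make up the ring of five reacting atoms at the saddle point.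

How high is the climb for this molecule? A word on conventions is needed here: energies are given in electronic energy at ωB97M-V/def2-TZVP//B3LYP-D3(BJ)/def2-SVP in the gas phase, unless something else is named, and a barrier is counted from the minimum at the reactant end of the path. The calculation finds a barrier of 85.9 kcal/mol in electronic energy above the minimum at the reactant end of the path at ωB97M-V/def2-TZVP//B3LYP-D3(BJ)/def2-SVP in the gas phase. Where does the path end? The product side lies at a reaction energy of 75.3 kcal/mol in electronic energy between the minima at the two ends of the path at ωB97M-V/def2-TZVP//B3LYP-D3(BJ)/def2-SVP in the gas phase.

Now to the relatives. What do the members share?

What makes these reactions one class: H3-H5 forms, C3-H3 and C5-H5 break, and N4-C3 and N4-C5 change their bond order; one reactant molecule; the data set of Grambow, Pattanaik and Green, computed anew at B3LYP-D3(BJ)/def2-SVP. Nothing else is shared by rule. The numbers of the class are counted over 35 of the reactions of this class from the data set of Grambow, Pattanaik and Green that we have computed anew, each with a path of our own that joins its two ends.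

That set of computed paths has a median barrier of the class of 89.1 kcal/mol in electronic energy above the minimum at the reactant end of the path. This median is the anchor, a number for the set and a starting point for our compound. How did it serve as a forecast here? In the event, the class card's estimate of 89.1 kcal/mol for the barrier in electronic energy above the minimum at the reactant end of the path at ωB97M-V/def2-TZVP//B3LYP-D3(BJ)/def2-SVP in the gas phase, made without this reaction, came out 3.2 kcal/mol too high. How well does the same procedure do across the set itself? The count gives a mean absolute error of 5.1 kcal/mol for the card's own estimate of the barrier in electronic energy (the median of the other members), each member left out in turn.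

The same game can be played with the geometry of the saddle point. How stretched are the two bonds to hydrogen, and how close have H3 and H5 come? For the carbon-hydrogen bonds the set shows a median C3-H3 length of 1.89 Å at the transition states of the class and a median C5-H5 length of 1.72 Å. The spread of the former runs from a 10th-percentile C3-H3 length of 1.73 Å to a 90th-percentile C3-H3 length of 2.01 Å. For the new bond there is a 90th-percentile H3-H5 length of 0.93 Å. The optimised saddle point of our compound has lengths of 0.89 Å for H3-H5 and 1.84 Å for C3-H3 and 1.83 Å for C5-H5 at the transition state. Set against these values, the class card's estimate of 0.90 Å for H3-H5 at the transition state, made without this reaction, came out 0.01 Å too long. For the bond at C3, the class card's estimate of 1.89 Å for C3-H3 at the transition state, made without this reaction, came out 0.05 Å too long. For the bond at C5, the class card's estimate of 1.72 Å for C5-H5 at the transition state, made without this reaction, came out 0.11 Å too short. And between the two breaking bonds of this molecule, C3-H3 at the transition state, 1.84 Å, and C5-H5, 1.83 Å, are about the same.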